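This case turns on what can and cannot be read from drawn structures. The forecaster had before it the reactants, the product, the bonds that change, the level and the medium; it had no number of the calculation, neither an energy nor a length. Partner A is `[C-:9]#[O+:2]`, which bears O2 and C9, and partner B is `[H]/N=[CH:7]\[O:6]C`, which bears O6 and C7. In the product, C9 carries C7, O6 and O2, and the methoxy oxygen O6 has left C7. Two bonds form, C9-C7 and C9-O6, and one breaks, C7-O6. C7 keeps its double bond to nitrogen in the drawn product. The drawings leave open how high the step is, how long these bonds are at the saddle point and where on the path that point stands.

The forecaster reasoned that the carbon end of partner A would be the nucleophilic end, since it carries the lone pair. It reasoned that C7 would be electrophilic between the imine nitrogen and the methoxy oxygen. The forecaster expected C9 to approach C7 and expected O6 to swing over to C9 as the new carbon-carbon bond built. It pictured a three-membered arrangement of C7, C9 and O6 at the transition state. It thought such an insertion into a single bond would be intrinsically costly through so tight a geometry. The forecaster argued that C9 would have to become bent and tetravalent, that C7-O6 would have to stretch substantially before the new bonds compensated, and that overlap would be poor for both forming bonds at once. The forecaster reasoned that no metal or acid would be present to polarize the bond, and it expected a barrier above the complex of the two partners to match these costs. The forecaster reasoned that the bond to be broken was strong, and it inferred that both new bonds would be only partly made once the old one was largely cleaved. It concluded that C9-C7 and C9-O6 would be equal in length at the transition state and stretched beyond their product values. The forecaster judged that the transition state would be central along the path.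

The calculation locates a saddle point with a single imaginary frequency of 630i cm-1, and along the path the bonds change in one stage. Take the forming bond to C7: the optimised structure has C9-C7 measuring 1.59 Å at the transition state, against C9-C7 measuring 1.52 Å at the product end of the path. The blind forecast of 1.95 Å for C9-C7 at the transition state came out 0.36 Å too long. The other forming bond appears with C9-O6 measuring 1.91 Å, against C9-O6 measuring 1.34 Å at the product end of the path. The blind forecast of 1.95 Å for C9-O6 at the transition state came out 0.04 Å too long, which counts as a hit. The bond that breaks starts from C7-O6 measuring 1.35 Å at the reactant end of the path and reaches C7-O6 measuring 1.74 Å at the transition state. C9-O6 at the transition state, 1.91 Å, is longer than C7-O6, 1.74 Å.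

Lengths alone leave the electronic picture open. Charges are IAO charges and bond orders are Wiberg bond orders in the IAO basis, at B3LYP-D3(BJ)/def2-SVP. The saddle point carries a C9-C7 bond order of 0.79 at the transition state, a C9-O6 bond order of 0.38 and a C7-O6 bond order of 0.47. At the oxygen end of partner A stands a C9-O2 bond order of 2.22. Measured against the two ends of the path, C9-C7 has made 83% of its change in bond order, C9-O6 has made 34% of its change in bond order and C7-O6 has made 57% of its change in bond order. The guess that both new bonds would trail the cleavage of the old one does not hold for C9-C7, which by this measure is ahead of C7-O6. On average the three forming and breaking bonds stand at 58% of their change in bond order, with a synchronicity of 0.78 at the transition state. Along the path C9-O6 lags behind C9-C7, and along the path C9-O6 lags behind C7-O6. Turning to the overall position of the saddle point, the blind forecast that the transition state would be central holds: this is a central transition state.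

Energies remain. What follows is electronic energy at ωB97M-V/def2-TZVP on geometries from B3LYP-D3(BJ)/def2-SVP in the gas phase wherever nothing else is named, with each barrier counted from the complex of the two partners. Taking the partners as separate molecules, the calculation has the HOMO of partner A at -10.3 eV at B3LYP-D3(BJ)/def2-SVP and the LUMO of partner A at -0.8 eV at B3LYP-D3(BJ)/def2-SVP. For partner B it has the HOMO of partner B at -7.3 eV at B3LYP-D3(BJ)/def2-SVP and the LUMO of partner B at 0.4 eV at B3LYP-D3(BJ)/def2-SVP. The gap from the HOMO of partner A to the LUMO of partner B at B3LYP-D3(BJ)/def2-SVP, 10.7 eV, is larger than the gap from the HOMO of partner B to the LUMO of partner A at B3LYP-D3(BJ)/def2-SVP, 6.5 eV. Partner A has given up 0.19 e of charge at the transition state, and partner B has taken up 0.19 e of charge at the transition state. The cost of reaching the saddle geometry divides between the partners: the electronic distortion energy of partner A at B3LYP-D3(BJ)/def2-SVP in the gas phase, 0.5 kcal/mol, is smaller than that of partner B, 46.7 kcal/mol. Set beside these stands an electronic interaction energy of 11.8 kcal/mol between the two distorted partners at the transition state at B3LYP-D3(BJ)/def2-SVP in the gas phase. The height of the step itself closes the account. Keeping the structures of the saddle point and of the minima on both sides as B3LYP-D3(BJ)/def2-SVP gave them, the barrier in electronic energy above the complex of the two partners in the gas phase is 60.7 kcal/mol at B3LYP-D3(BJ)/def2-SVP, 68.7 kcal/mol at M06-2X/def2-TZVP and 67.8 kcal/mol at ωB97M-V/def2-TZVP. The blind forecast of 45.0 kcal/mol for the barrier in electronic energy above the complex of the two partners at ωB97M-V/def2-TZVP//B3LYP-D3(BJ)/def2-SVP in the gas phase came out 22.8 kcal/mol too low.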